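`C[C@@:5]1(c2ccncc2)[CH2:1][CH:6]=[N:9]1>>C/[C:5](c1ccncc1)=[N:9]\[CH:6]=[CH2:1]`

`CC(C)(C)O[C@@:5]1(C)[CH2:1][CH:6]=[N:9]1>>CC(C)(C)O/[C:5](C)=[N:9]/[CH:6]=[CH2:1]`

One class holds both reactions shown: taken from left to right as drawn, either one is a four-electron ring opening of a 1-azetine.

The single change between the two structures is the group on C5: the 4-pyridyl member carries a 4-pyridyl group at this position, the tert-butoxy member a tert-butoxy group. The left-hand side of each reaction is a ring of four atoms, three carbons and one nitrogen, with one carbon-nitrogen double bond. Within this ring, C5 is singly bonded to C1 and N9, and C6 links C1 to N9, with its double bond to N9. The right-hand side of each reaction is an open chain that runs from C1 through C6 and N9 to C5, with C1 as a methylene end. The change of bonds is the same in both members. C1-C5 breaks. C1-C6 rises to a double bond. N9-C5 rises to a double bond. C6-N9 drops to a single bond. The changed group stands directly on C5, an atom whose bonds change, on both sides of each reaction. The 4-pyridyl group is attached there through a ring carbon, with its ring nitrogen further off. The tert-butoxy group is attached through its oxygen, with its tertiary carbon and three methyl groups further off.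

Which member has the lower, that is the more negative, reaction energy is said only for differences above 1.0 kcal/mol; the structures of reactants and products were optimised once, at B3LYP-D3(BJ)/def2-SVP, and their harmonic frequencies come from that level too; only the kind of energy changes; level and medium stay B3LYP-D3(BJ)/def2-SVP and the gas phase; both reaction energies are defined alike: the difference between the reactant and the product, each at its lowest located minimum, with the left-hand side subtracted; the conditions behind a free energy are an ideal gas at 1 atm for each molecule, and 298.15 K.

In electronic energy the 4-pyridyl member shows a reaction energy of -11.7 kcal/mol, the tert-butoxy member one of -22.3 kcal/mol: a difference of 10.6 kcal/mol, and the tert-butoxy member lies lower.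

The 4-pyridyl member has a reaction energy of -13.5 kcal/mol in free energy, the tert-butoxy member one of -24.6 kcal/mol; the difference comes to 11.1 kcal/mol, and the lower value belongs to the tert-butoxy member.

On paper, the tert-butoxy member's reaction forwards and the 4-pyridyl member's backwards add up to an exchange, whose energy is the tert-butoxy member's reaction energy less the 4-pyridyl member's.

The step from electronic energy to free energy changes the reaction energy of the 4-pyridyl member by -1.8 kcal/mol and that of the tert-butoxy member by -2.3 kcal/mol; the difference between the two changes by 0.5 kcal/mol, from -10.6 kcal/mol to -11.1 kcal/mol.

From 264 reactions of this class 313 pairs were formed and counted: the median shift of a reaction energy is 1.5 kcal/mol in size, the median change of a difference 0.4 kcal/mol; eight in ten differences change by 1.0 kcal/mol or less; of 232 pairs with a lower member in electronic energy, that member is still the lower in free energy in 198, the other one in none, and the call is too close in 34; this pair is part of that count.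

Looking ahead to the next pair of this class, the difference in electronic energy serves as the estimate in free energy, to within 1.0 kcal/mol eight times out of ten; in 198 of the 232 ranked pairs the lower member stays the same; single reaction energies are shifted at least twice as much, 1.5 kcal/mol against 0.4 kcal/mol in the median; the counts compare one setting with the other and give no verdict on the harmonic treatment.

This pair: a change of 0.5 kcal/mol in the difference, within the 1.0 kcal/mol that covers eight pairs in ten; the tert-butoxy member stays the lower member, in electronic energy and in free energy.

How often such an estimate holds was counted on some computed cases of the class; for further cases it may hold less often.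

B3LYP-D3(BJ)/def2-SVP puts the electronic reaction energies too low: on the same geometries ωB97M-V/def2-TZVP gives -4.7 kcal/mol for the 4-pyridyl member and -17.0 kcal/mol for the tert-butoxy member.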